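`CO[C:6](C)=[C:1]=O.Fc1ccc([CH:9]=[O:4])cc1>>CO[C@:6]1(C)[C:1](=O)[O:4][C@H:9]1c1ccc(F)cc1`

`CO[C:6](C)=[C:1]=O.FC(F)(F)c1ccc([CH:9]=[O:4])cc1>>CO[C@:6]1(C)[C:1](=O)[O:4][C@H:9]1c1ccc(C(F)(F)F)cc1`

The pair shown is made of two reactions of a single class: from left to right as drawn, a [2+2] cycloaddition of a ketene with a carbonyl compound to a beta-lactone each time.

Same in both: the ketene on the left-hand side, where C6 carries a methoxy group and a methyl group and is double-bonded to C1, and C1 is double-bonded to its own oxygen. Its partner on that side is an aromatic aldehyde each time, with C9 double-bonded to O4 and carrying one hydrogen and an aryl ring. Note for later: the right-hand side of each member is one molecule, a four-membered ring made of C6, C1, O4 and C9. Two bonds are new there: C6-C9 and C1-O4. Of the left-hand double bonds, C6-C1 drops to a single bond, and C9-O4 drops to a single bond. C1 is now the ring's carbonyl carbon, and O4 is the ring oxygen.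

The one change between the two: the 4-fluorophenyl member has fluorine on its aryl ring, and the 4-(trifluoromethyl)phenyl member has a trifluoromethyl group at that same ring position. On the left-hand side, the aryl ring sits directly on the aldehyde carbon C9. On the right-hand side, it sits on C9 of the four-membered ring, and C9 is bonded to O4 and C6. The changed group itself stands on neither a reacting atom nor a neighbour of one. On each side, it occupies the ring carbon at the opposite end of the aryl ring from C9.

Reactants and products keep the structures optimised at B3LYP-D3(BJ)/def2-SVP, at whichever level their energy is computed; either member's reaction energy is a difference between the separate, relaxed molecules of the two sides: right-hand side less left-hand side; two reaction energies within 1.0 kcal/mol of each other are too close to call; otherwise the more negative one is named as the lower; the four reaction energies are electronic energies, computed for the gas phase.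

For the reaction energy at B3LYP-D3(BJ)/def2-SVP the calculation returns -38.3 kcal/mol for the 4-fluorophenyl member and -39.7 kcal/mol for the 4-(trifluoromethyl)phenyl member; the 4-(trifluoromethyl)phenyl member's reaction energy is the lower of the two, by 1.4 kcal/mol.

Taken at ωB97M-V/def2-TZVP, the reaction energy is -40.9 kcal/mol in the 4-fluorophenyl member's case and -42.4 kcal/mol in the 4-(trifluoromethyl)phenyl member's; the difference comes to 1.5 kcal/mol, and the lower value belongs to the 4-(trifluoromethyl)phenyl member.

The difference, the 4-(trifluoromethyl)phenyl member's reaction energy less the 4-fluorophenyl member's, is itself a reaction energy: that of a formal exchange, the 4-(trifluoromethyl)phenyl member's reaction run forwards and the 4-fluorophenyl member's run backwards.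

Putting ωB97M-V/def2-TZVP in place of B3LYP-D3(BJ)/def2-SVP shifts the 4-fluorophenyl member's reaction energy by -2.6 kcal/mol and the 4-(trifluoromethyl)phenyl member's by -2.7 kcal/mol; that takes the difference from -1.4 kcal/mol to -1.5 kcal/mol: a change of 0.1 kcal/mol.

Within the class (461 counted pairs from 357 reactions), a pair's difference changes by a median of 0.4 kcal/mol, against 0.8 kcal/mol for a reaction energy alone, both as sizes; in eight pairs out of ten the change is 0.9 kcal/mol or less; of 393 pairs with a lower member at B3LYP-D3(BJ)/def2-SVP, that member is still the lower at ωB97M-V/def2-TZVP in 382, the other one in none, and the call is too close in 11; this pair is part of that count.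

If a further pair from the class is to be judged, take the difference as it stands at B3LYP-D3(BJ)/def2-SVP and use that value at ωB97M-V/def2-TZVP: eight pairs out of ten stay within 0.9 kcal/mol; the lower member stays the lower in 382 of 393 pairs that can be ranked; one reaction energy alone shifts by 0.8 kcal/mol in the median, at least double the 0.4 kcal/mol of a difference; what is measured is the change of level, not the error of either level.

This pair's own difference changes by 0.1 kcal/mol between the two settings, within the rule's 0.9 kcal/mol; the 4-(trifluoromethyl)phenyl member stays the lower member, at B3LYP-D3(BJ)/def2-SVP and at ωB97M-V/def2-TZVP.

How often such an estimate holds was counted on some computed cases of the class; for further cases it may hold less often.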